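What would you think on first seeing these structures? The forecaster thought of a four-centre exchange among carbon atoms alone, with no hydrogen involved. Let me put the structures before you so that you can judge for yourself. The reactant is `C[C:5](N)([CH:1]=O)[CH2:7][CH3:2]`, and the products are `C[C:5](N)=[CH2:7]` and `O=[CH:1][CH3:2]`. Read the labels with me. C5 is the quaternary carbon: it carries a methyl group, the amino group, the formyl carbon C1 and the methylene carbon C7. C7 in turn carries the methyl carbon C2. Between reactant and products, C5-C1 breaks, C7-C2 breaks, C2-C1 forms, and C5-C7 rises to a double bond. The four reacting atoms make a ring of four at the saddle point.

How did the forecast go on from there? The forecaster reasoned that an exchange of this kind offers no cheap orbital arrangement, and it reasoned that a formyl group should be poorly suited to bridging two carbon centres. The barrier was therefore expected to be very high. The forecaster thought the amino group would help the developing double bond, and it thought the carbonyl oxygen could take up some charge from the formyl carbon. To the forecaster both effects should ease the climb without making it cheap. The forecaster assumed that the products would lie close in energy to the reactant, so it expected a central transition state. The forecaster pictured the breaking bond to the formyl carbon as stretched beyond a normal single bond, and it expected the forming bond to be a little longer than that.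

Now to the calculation, geometry to begin with. The saddle point shows lengths of 2.01 Å for C2-C1 and 1.75 Å for C5-C1 and 2.27 Å for C7-C2 at the transition state. What about the electrons in these bonds? A word on definitions: the charges are IAO charges and the bond orders are of Wiberg's kind, in the IAO basis, at B3LYP-D3(BJ)/def2-SVP on the data set's geometries. The calculation gives C2-C1 with a bond order of 0.47 at the transition state, C5-C1 with a bond order of 0.59 and C7-C2 with a bond order of 0.31. The bond that becomes the double bond appears as C5-C7 with a bond order of 1.16. On how far the three have come: on average the three forming and breaking bonds stand at 51% of their change in bond order. On the ethyl bond and the new bond: at the transition state, C7-C2 is further along than C2-C1.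

How high is the saddle point? Here you need the convention: the level is B3LYP-D3/TZVP in the gas phase and the energies are given in electronic energy, unless something else is named; a barrier is counted from the reactant as the data set optimised it on its own. The saddle point and the energies, at B3LYP-D3/TZVP, come from the RGD1 data set, which assigned the saddle point to this reaction with a trained classifier and reports no path followed from it at a DFT level; ours, on the data set's geometries, are the bond orders and charges, at B3LYP-D3(BJ)/def2-SVP. The calculation gives a barrier of 86.7 kcal/mol in electronic energy at B3LYP-D3/TZVP in the gas phase (above the reactant as the data set optimised it on its own). For the two sides it gives a 13.9 kcal/mol reaction energy in electronic energy at B3LYP-D3/TZVP in the gas phase (between the molecules of the two sides, each as the data set optimised it on its own). At this level the calculation puts the separate products higher in energy than the forecaster assumed. For the way back it gives a reverse barrier of 72.7 kcal/mol in electronic energy at B3LYP-D3/TZVP in the gas phase (above the separate products, each as the data set optimised it on its own).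

Now take the verdicts one at a time. On the barrier: the blind forecast of 72.0 kcal/mol for the barrier in electronic energy at B3LYP-D3/TZVP in the gas phase (above the reactant as the data set optimised it on its own) was 14.7 kcal/mol too low. On the look of the saddle point: the blind forecast that the transition state would be central holds: this is a central transition state. On the forming bond: the blind forecast of 2.15 Å for C2-C1 at the transition state was 0.14 Å too long, which counts as a hit. On the breaking bond at the formyl carbon: the forecast of 2.10 Å for C5-C1 was 0.35 Å too long.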